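The task is to follow the step `CS(=O)(=O)[N:2]=[N+:7]=[N-:1].C[C:9]#[C:4]c1cccc(C#N)c1>>CS(=O)(=O)[n:2]1[n:7][n:1][c:9](C)[c:4]1-c1cccc(C#N)c1` from its reactants along the computed path and to say how high its barrier is and where its transition state lies.

In the azide, N2 is the nitrogen that carries the methylsulfonyl group, N7 is the middle atom of the chain and N1 is the terminal atom, with a formal negative charge as drawn. In the alkyne, C9 carries a methyl group and C4 carries a benzene ring, and that ring bears a cyano group in the meta position. The two ends of the alkyne carry different groups, so the drawing fixes one orientation: in the product the sulfonyl-bearing nitrogen is joined to the aryl-bearing carbon, and the terminal nitrogen to the methyl-bearing carbon. Two bonds form, N2-C4 and N1-C9. The product as drawn has a five-membered ring of three nitrogen atoms and two carbon atoms. The cyano group, the methyl group on C9 and the methylsulfonyl group on N2 are drawn unchanged on both sides. C4-C9 is drawn as a triple bond in the alkyne and N7-N1 as a double bond in the azide.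

The step drawn here, read from left to right, is a 1,3-dipolar cycloaddition of an azide to an alkyne.

Energies are given in electronic energy at B3LYP-D3(BJ)/def2-SVP in the gas phase, unless something else is named, and a barrier is counted from the complex of the two partners. By bond order is meant the Wiberg bond order in the IAO basis.

The atoms to look at along the path are N2 and C4 on one side and N1 and C9 on the other. 25% into the stretch of the path in which the bonds change, the electronic energy at B3LYP-D3(BJ)/def2-SVP in the gas phase stands at 25.1 kcal/mol above the complex of the two partners; N2-C4 is 2.29 Å long (bond order 0.20), N1-C9 is 2.13 Å long (0.30).

How high is the barrier? The calculation gives a 25.3 kcal/mol barrier in electronic energy above the complex of the two partners at B3LYP-D3(BJ)/def2-SVP in the gas phase. Beside it stands a 27.2 kcal/mol barrier in electronic energy above the complex of the two partners at ωB97M-V/def2-TZVP//B3LYP-D3(BJ)/def2-SVP in the gas phase.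

Where does the transition state lie? The transition state lies at 28% of the stretch of the path in which the bonds change. Judged by how far the bond changes have come, the transition state is early. The path has a single stage.

How long are N2-C4 and N1-C9 beyond the transition state? 49% into the stretch of the path in which the bonds change, the electronic energy at B3LYP-D3(BJ)/def2-SVP in the gas phase stands at 18.2 kcal/mol above the complex of the two partners; N2-C4 is 2.08 Å long (bond order 0.45), N1-C9 is 1.78 Å long (0.70). At 49% of that stretch the path is not yet at its end: the energy there lies 71.9 kcal/mol above the minimum at the product end of the path. The step has a reaction energy of -53.7 kcal/mol in electronic energy between the minima at the two ends of the path at B3LYP-D3(BJ)/def2-SVP in the gas phase.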